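Take the reaction as drawn, `C/[N:3]=[CH:5]\[C:4](=O)[NH:1]N>>C[N:3]([CH:5]=[C:4]=O)[NH:1]N`, and read the groups off it: N3 bears a methyl group, C5 bears one hydrogen, C4 bears the carbonyl oxygen, and N1 bears one hydrogen and an amino group. A nitrogen-nitrogen bond forms, a carbon-nitrogen bond breaks, a carbon-carbon single bond becomes a double bond and a carbon-nitrogen double bond becomes a single bond: this step and the other members of its class, steps that start from one molecule, taken from a public data set and computed anew, share this pattern of bonds. The sorting looks at the changing bonds and at which of them share an atom, at nothing beyond in the molecule; the members hold up to 9 non-hydrogen atoms. What is the reactant? It is an imine, with N3 doubly bonded to C5, and C5 joined to the carbonyl carbon C4, which also carries the hydrazine unit through N1. Which atoms have to meet? N1 and N3, which stand three bonds apart along the chain N1, C4, C5, N3. N1-N3 forms and N1-C4 breaks, so the hydrazine unit passes from the carbonyl carbon to the imine nitrogen. In the same step C4-C5 rises to a double bond and C5-N3 drops to a single bond. At the saddle point N1, C4, C5 and N3 form a ring of four atoms. What is new in the product? You now find three nitrogens in a row, N3, N1 and the amino nitrogen, and a run of two double bonds from C5 through C4 to the oxygen; N3 now bears three single bonds, to the methyl carbon, C5 and N1. Counted from the minimum at the reactant end of the path: electronic energies, gas phase, geometries from B3LYP-D3(BJ)/def2-SVP throughout. The barrier of this step: 70.0 kcal/mol at B3LYP/def2-SVP; 69.0 kcal/mol at B3LYP-D3(BJ)/def2-SVP; the move, -1.0 kcal/mol. Eight of ten of the 67 steps of its class computed alike show a move between -1.0 kcal/mol and 0.0 kcal/mol, with a median of -0.4 kcal/mol: this step lies at the lower edge of that span. A small median move, -0.4 kcal/mol: the allowance is what to mind; what carries over to a next step computed alike is the barrier at B3LYP/def2-SVP plus the class's median, with an allowance of 0.6 kcal/mol, as an estimate of the barrier at B3LYP-D3(BJ)/def2-SVP: in the class itself that held for eight of ten or more of the steps. This step's own barriers, 70.0 kcal/mol at B3LYP/def2-SVP and 69.0 kcal/mol at B3LYP-D3(BJ)/def2-SVP, differ by 1.0 kcal/mol; the sum with the median, 69.6 kcal/mol, is 0.6 kcal/mol off, within the allowance. This step is itself among the 67 steps counted.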